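Two partners are drawn. `CC(C)(C)[N+:8](=[CH2:5])[O-:3]` has a tert-butyl group on N8, and N8 carries the formal positive charge; N8 is double-bonded to the methylene carbon C5 and single-bonded to O3, which carries the formal negative charge. In `O=C(C(F)(F)F)[CH:7]=[CH2:9]` the trifluoroacetyl group stands on C7, and C7 is double-bonded to C9, a methylene end with no substituent. The tert-butyl group is thus next to both C5 and O3, and the trifluoroacetyl group is on one of the two alkene carbons. The reaction as drawn is `CC(C)(C)[N+:8](=[CH2:5])[O-:3].O=C(C(F)(F)F)[CH:7]=[CH2:9]>>CC(C)(C)[N:8]1[CH2:5][CH2:9][C@@H:7](C(=O)C(F)(F)F)[O:3]1`.

The step drawn here, read from left to right, is a 1,3-dipolar cycloaddition of a nitrone to an alkene.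

The product `CC(C)(C)[N:8]1[CH2:5][CH2:9][C@@H:7](C(=O)C(F)(F)F)[O:3]1` holds a five-membered ring of N8, C5, C9, C7 and O3, with the tert-butyl group on N8 and the trifluoroacetyl group on C7. Two bonds form, C5-C9 and O3-C7. C5-N8 drops to a single bond, and C9-C7 drops to a single bond. In the drawn product C5 is joined to C9, the carbon without a substituent, and O3 is joined to C7, the carbon with the trifluoroacetyl group. The transition state on this path is exo, with the carbonyl of the trifluoroacetyl group s-cis to the C9-C7 double bond.

What follows is electronic energy at B3LYP-D3(BJ)/def2-SVP in the gas phase, with each barrier counted from the complex of the two partners, wherever nothing else is named. The bond orders are of Wiberg's kind, in the IAO basis. The atoms to watch are C5 and C9 on one side, O3 and C7 on the other: once 1% of the stretch of the path in which the bonds change lies behind, the electronic energy at B3LYP-D3(BJ)/def2-SVP in the gas phase has come to 3.0 kcal/mol above the complex of the two partners; C5-C9 measures 2.66 Å (bond order 0.09), O3-C7 measures 2.62 Å (0.05).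

Where does the transition state lie? 37% of the stretch of the path in which the bonds change lies before the transition state. How high does it stand? The climb comes out as a barrier of 9.4 kcal/mol at B3LYP-D3(BJ)/def2-SVP in the gas phase, in electronic energy, above the complex of the two partners. Beside it stands a barrier of 13.5 kcal/mol at ωB97M-V/def2-TZVP//B3LYP-D3(BJ)/def2-SVP in the gas phase, in electronic energy, above the complex of the two partners. How far have the two forming bonds come at that saddle point? At the transition state the two forming bonds stand, on average, at 35% of their change in bond order; under 40% counts as early and over 60% as late, so it is early; the per cent of the stretch measures something else, the place on the way. Which of the two new bonds has come further? C5-C9 is further along than O3-C7 at the transition state.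

Do C5-C9 and O3-C7 change together or one after the other? Along the path O3-C7 lags behind C5-C9. As for the timing, C5-C9 is half changed at 37% of the stretch of the path in which the bonds change, and O3-C7 is half changed at 70% of that stretch. The path runs in two stages through a single transition state, with no minimum between them.

C5-C9 and O3-C7 are the bonds to look at again: once 98% of the stretch of the path in which the bonds change lies behind, the electronic energy at B3LYP-D3(BJ)/def2-SVP in the gas phase has come to 8.8 kcal/mol below the complex of the two partners; C5-C9 measures 1.55 Å (bond order 0.97), O3-C7 measures 1.52 Å (0.88). At 98% of that stretch the path is not yet at its end: the energy there lies 9.8 kcal/mol above the minimum at the product end of the path. The calculation gives a -18.6 kcal/mol reaction energy at B3LYP-D3(BJ)/def2-SVP in the gas phase, in electronic energy, between the minima at the two ends of the path.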